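Notes for later. The forecaster had the structures, the bonds that change, the level, the medium and the question, and it had no number from the calculation: no energy, no length, no bond order, no charge.

The step as drawn: `C[C:4](=[O:6])[N:3](C1OCCO1)[Si:1](C)(C)C>>C/[C:4]([O:6][Si:1](C)(C)C)=[N:3]\C1OCCO1`.

As drawn, from left to right, this step is a 1,3-shift of a silyl group from nitrogen to oxygen.

Left side first. N3 is bonded to Si1 and to C4, and C4 bears a methyl group and a double bond to O6. Si1 carries three methyl groups. The third substituent of that nitrogen is a ring carbon. That ring has five members, and two of them are oxygens flanking the carbon of attachment. On the right side, Si1 sits on O6 and N3 is double-bonded to C4. So Si1-O6 forms, Si1-N3 breaks, N3-C4 rises to a double bond and C4-O6 drops to a single bond.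

Now the forecast. The forecaster pictured silicon partly bound to N3 and partly bound to O6 at the transition state. It reasoned that silicon tolerated such a hypervalent arrangement well. That tolerance should keep the climb below what a carbon group would need. The forecaster argued that the oxygen already carried negative charge and lone pair density. It concluded that the oxygen could begin bonding to silicon before the bond to nitrogen weakened seriously. The ring carbon between the two oxygens was thought to be inductively withdrawing. That should weaken the bond from silicon to nitrogen somewhat. The forecaster expected a cost from the cyclic arrangement and from the distortion at silicon. The forecaster judged this balance and settled on a figure for the barrier.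

For the geometry, the forecaster assumed a symmetric-looking silicon. Both partial bonds should then have the same length. The forecaster also reasoned that the two sides were similar in stability. Silicon should sit midway between its two anchors, and the transition state should be central.

Now the calculation. What follows is electronic energy at ωB97M-V/def2-TZVP on geometries from B3LYP-D3(BJ)/def2-SVP in the gas phase wherever nothing else is named, with each barrier counted from the reactant at its lowest located minimum.

For the overall step the calculation has a 1.3 kcal/mol reaction energy in electronic energy between the separate, relaxed molecules of the two sides at ωB97M-V/def2-TZVP//B3LYP-D3(BJ)/def2-SVP in the gas phase.

The climb comes out as a 17.0 kcal/mol barrier in electronic energy above the reactant at its lowest located minimum at ωB97M-V/def2-TZVP//B3LYP-D3(BJ)/def2-SVP in the gas phase.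

The blind forecast of 24.0 kcal/mol for the barrier in electronic energy above the reactant at its lowest located minimum at ωB97M-V/def2-TZVP//B3LYP-D3(BJ)/def2-SVP in the gas phase came out 7.0 kcal/mol too high.

The saddle point has a single imaginary frequency of 175i cm-1.

On the nitrogen side, the path starts with Si1-N3 at 1.83 Å at the reactant end of the path and reaches Si1-N3 at 2.06 Å at the transition state.

The forecast of 2.05 Å for Si1-N3 came out 0.01 Å too short, which counts as a hit.

On the oxygen side, the saddle point has Si1-O6 at 2.03 Å, on the way to Si1-O6 at 1.73 Å at the product end of the path.

The blind forecast of 2.05 Å for Si1-O6 at the transition state came out 0.02 Å too long, which counts as a hit.

Next, the electronic picture of the same structure. Bond orders are Wiberg bond orders in the IAO basis and charges are IAO charges, at B3LYP-D3(BJ)/def2-SVP.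

For the two silicon bonds, the optimised structure has a bond order of 0.37 for Si1-O6 at the transition state and a bond order of 0.46 for Si1-N3.

The unit around C4 shows a bond order of 1.45 for N3-C4 and a bond order of 1.38 for C4-O6.

Charges next, each atom at two points of the path. The calculation pairs a charge of 1.20 e on Si1 at the reactant end of the path with a charge of 1.20 e on Si1 at the transition state.

For nitrogen the pair is a charge of -0.43 e on N3 at the reactant end of the path and a charge of -0.42 e on N3 at the transition state.

For oxygen the pair is a charge of -0.48 e on O6 at the reactant end of the path and a charge of -0.51 e on O6 at the transition state.

What does the imaginary mode move? Si1-O6 makes up 67% of the stretching of the two forming and breaking bonds in the imaginary mode, and Si1-N3 makes up 33% of the stretching of the two forming and breaking bonds in the imaginary mode.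

How far have the bonds come at the saddle point? Si1-O6 stands at 52% of its change in bond order at the transition state, and Si1-N3 stands at 38% of its change in bond order.

On average the two forming and breaking bonds stand at 45% of their change in bond order, with a synchronicity of 0.84 at the transition state.

The blind forecast that the transition state would be central holds: the saddle point is central.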